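Student: how close can one come to the barrier and to the saddle-point geometry of this fragmentation by looking at the drawn structures alone?

Let us begin with what the forecaster had in hand. It saw the amino alcohol `CCCNCCO`, the two products `[CH2-]/[NH+]=C\CC` and `CO`, and the bonds that change. It saw nothing of the calculation. In the labelled drawing, `CC[CH2:5][NH:6][CH2:2][CH2:7]O>>CC/[CH:5]=[NH+:6]\[CH2-:2].O[CH3:7]`, the nitrogen N6 carries a propyl chain that begins at C5 and a hydroxyethyl chain that begins at C2. H5 stands on C5, and the hydroxyl group stands on C7. The drawing asks that C5-H5 breaks, that C7-C2 breaks, and that C7-H5 forms. C7 then leaves with its hydroxyl group and with the former H5, as methanol. What remains is drawn with a positive formal charge on N6 and a negative one on C2.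

From these structures the forecaster reasoned as follows. The nitrogen fragment, with its two opposite charges side by side and nothing around it to steady them, should lie high above the reactant. The forecaster thought that the hydroxyl group on C7 would give little help to the carbon that takes up the hydrogen. It reasoned that the lone pair of N6 would support the cationic side, while the carbanion at C2 would have only the neighbouring iminium to lean on. Since the products were expected to lie so high, the transition state should look like them. The forecaster therefore pictured C7-C2 as already stretched a long way, and it pictured H5 as sitting closer to C7 than to C5. With charge separation and a poor acceptor for the hydrogen, the barrier was expected to be very large.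

Now to the computed saddle point, where the reacting atoms form a ring of five atoms. Take the new bond to hydrogen at once: the optimised structure has a C7-H5 distance of 1.49 Å at the transition state, against a C7-H5 distance of 1.10 Å at the product end of the path. The blind forecast of 1.40 Å for C7-H5 at the transition state was 0.09 Å too short, which counts as a hit. The hydrogen's old bond comes next, with a C5-H5 distance of 1.11 Å at the reactant end of the path and a C5-H5 distance of 1.34 Å at the transition state. The forecast that H5 would sit closer to C7 than to C5 therefore does not hold. The carbon-carbon bond starts from a C7-C2 distance of 1.53 Å at the reactant end of the path, and the saddle point shows a C7-C2 distance of 2.61 Å at the transition state. On this separation, the forecast of 2.25 Å for C7-C2 was 0.36 Å too short.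

Lengths alone do not tell how much bonding is left. For that we need bond orders, and a word on them: the charges are IAO charges and the bond orders are of Wiberg's kind, in the IAO basis, at B3LYP-D3(BJ)/def2-SVP. Counted this way, C7-H5 has made 45% of its change in bond order at the transition state, and C5-H5 has made 44% of its change in bond order. For the carbon-carbon bond, C7-C2 has made 67% of its change in bond order. Over the set, the three forming and breaking bonds have made 52% of their change in bond order on average. As for where the saddle point lies on the path, the blind forecast that the transition state would be late does not hold: the transition state is central.

What remains is the energy, and its convention comes before any value: what follows is electronic energy at ωB97M-V/def2-TZVP on geometries from B3LYP-D3(BJ)/def2-SVP in the gas phase wherever nothing else is named, with each barrier counted from the minimum at the reactant end of the path. The two ends of the path are separated by a reaction energy of 46.5 kcal/mol in electronic energy between the minima at the two ends of the path at ωB97M-V/def2-TZVP//B3LYP-D3(BJ)/def2-SVP in the gas phase. For the climb itself, the calculation finds an 87.4 kcal/mol barrier in electronic energy above the minimum at the reactant end of the path at ωB97M-V/def2-TZVP//B3LYP-D3(BJ)/def2-SVP in the gas phase. The blind forecast of 68.0 kcal/mol for the barrier in electronic energy above the minimum at the reactant end of the path at ωB97M-V/def2-TZVP//B3LYP-D3(BJ)/def2-SVP in the gas phase was 19.4 kcal/mol too low.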